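In `[CH:3]#[N+:9][S-:5]` the carbon end C3 carries a hydrogen, and in `FC(F)[C:3]#[N+:9][S-:5]` the same carbon carries a difluoromethyl group. Everything else is shared. The other molecule is `CO[C:7]1=[CH:2]CCC1=O`: its ring double bond joins C2, which carries one hydrogen, to C7, which carries the methoxy group and stands next to the ketone carbon. C3-C2 forms at one end of the three-atom chain C3, N9, S5 and S5-C7 forms at the other, in the same step. The varied group sits directly on C3, an atom that gains a bond.

The forecaster reasoned that the difluoromethyl group would lower both frontier orbitals of the dipole. That should improve the pairing of the dipole's vacant orbital with the methoxy-bearing alkene, but it should also weaken C3 as a nucleophile toward C2. The forecaster judged that these two shifts would nearly cancel and leave a net penalty for the fluorinated dipole. The forecaster pictured the dipole bending on its way to the transition state, with the group on C3 swinging toward the ring. A hydrogen should add almost nothing there, whereas the difluoromethyl group should add repulsion against the ring and the ketone oxygen. The forecaster concluded that the hydrogen member would have the lower barrier, and that the net penalty on the difluoromethyl member would set the gap.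

Unless something else is named, an energy here is an electronic energy at ωB97M-V/def2-TZVP on geometries from B3LYP-D3(BJ)/def2-SVP in the gas phase, and a barrier is counted from the separated molecules. The blind forecast that the hydrogen member would have the lower barrier does not hold: the barrier in electronic energy above the separated molecules at ωB97M-V/def2-TZVP//B3LYP-D3(BJ)/def2-SVP in the gas phase for the difluoromethyl member, 3.3 kcal/mol, is lower than that for the hydrogen member, 7.7 kcal/mol. On the size of the gap, the blind forecast of 2.0 kcal/mol for the gap by which the hydrogen member would lie below the other, both barriers taken in electronic energy above the separated molecules at ωB97M-V/def2-TZVP//B3LYP-D3(BJ)/def2-SVP in the gas phase, came out 6.4 kcal/mol too large. Between the two members, the barrier in electronic energy above the separated molecules at ωB97M-V/def2-TZVP//B3LYP-D3(BJ)/def2-SVP in the gas phase of the difluoromethyl member lies 4.4 kcal/mol below that of the hydrogen member.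

The transition states come next. Bond orders are Wiberg bond orders in the IAO basis, at B3LYP-D3(BJ)/def2-SVP. The varied group stands on C3, and C3-C2 is the bond to read now. C3-C2 at the transition state of the difluoromethyl member, 2.27 Å, is longer than that bond at the transition state of the hydrogen member, 2.22 Å. The other forming bond is S5-C7, at the sulfur end of the chain. S5-C7 at the transition state of the hydrogen member, 3.17 Å, is shorter than that bond at the transition state of the difluoromethyl member, 3.26 Å. Within the hydrogen member, at the transition state of the hydrogen member, S5-C7 is less advanced than C3-C2. Across the pair, the transition state is early in both members, and the two members are about the same in the mean share of their change in bond order that the two forming bonds have made and the synchronicity, all at the transition state. The step ends in the ring-fused products, and the reaction energy in electronic energy between the separate, relaxed molecules of the two sides at ωB97M-V/def2-TZVP//B3LYP-D3(BJ)/def2-SVP in the gas phase for the hydrogen member, -46.9 kcal/mol, is higher than that for the difluoromethyl member, -55.2 kcal/mol.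

Which S5-C7 distance at the transition state goes with the lower barrier in this pair?

In this pair the lower barrier in electronic energy above the separated molecules at ωB97M-V/def2-TZVP//B3LYP-D3(BJ)/def2-SVP in the gas phase goes with the longer S5-C7 distance at the transition state.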